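`C[C@@H:3]1[CH2:9][C:5](CC#N)=[N:4]1>>C/[CH:3]=[N:4]\[C:5](CC#N)=[CH2:9]`

`C[Si](C)(C)[C:5]1=[N:4][C@H:3](C)[CH2:9]1>>C[Si](C)(C)[C:5](=[CH2:9])/[N:4]=[CH:3]\C`

The two reactions shown share their class: either one, taken from left to right as drawn, is a four-electron ring opening of a 1-azetine.

The one change between the two reactions is the group on C5: the cyanomethyl member has a cyanomethyl group there, the trimethylsilyl member a trimethylsilyl group, attached through its silicon. On the left-hand side of each reaction stands a four-membered ring of C3, N4, C5 and C9, with a double bond between C5 and N4. On the right-hand side stands an open chain running C9, C5, N4, C3. In both members C9-C3 breaks, and with it the ring is gone. C9-C5 rises to a double bond, N4-C3 rises to a double bond, and C5-N4 drops to a single bond. The changed group stands directly on C5 on each side, on an atom whose bonds change: a ring carbon on the left, and on the right the chain carbon between C9 and N4.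

Reaction energies are ranked with their signs, the more negative being the lower, and not ranked at 1.0 kcal/mol or less apart; for both members the reaction energy is taken between the reactant and the product, each at its lowest located minimum, right-hand side less left-hand side; the four reaction energies are electronic energies, computed at B3LYP-D3(BJ)/def2-SVP; in the solvent model no structure is relaxed again: reactants and products stand as optimised in the gas phase.

In the gas phase the reaction energy of the cyanomethyl member is -5.9 kcal/mol and that of the trimethylsilyl member -8.8 kcal/mol; the two differ by 2.9 kcal/mol, with the trimethylsilyl member the lower.

For the reaction energy in a conductor-like polarizable continuum model of toluene the calculation returns -5.3 kcal/mol for the cyanomethyl member and -8.5 kcal/mol for the trimethylsilyl member; the two differ by 3.2 kcal/mol, with the trimethylsilyl member the lower.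

The difference, the trimethylsilyl member's reaction energy less the cyanomethyl member's, is what a formal exchange would cost or give: the trimethylsilyl member's reaction forwards together with the cyanomethyl member's backwards.

From the gas phase to the conductor-like model of toluene, +0.6 kcal/mol is the shift of the cyanomethyl member's reaction energy and +0.3 kcal/mol that of the trimethylsilyl member's; the difference between the two changes by 0.3 kcal/mol, from -2.9 kcal/mol to -3.2 kcal/mol.

The count for this class covers 313 pairs built from 264 reactions: a reaction energy shifts by 0.5 kcal/mol in the median, a difference by 0.2 kcal/mol (sizes only); eight in ten differences change by 0.5 kcal/mol at most; a lower member can be named in the gas phase in 232 pairs: in the conductor-like model of toluene the same member is lower in 225, the other in none, and the call is too close in 7; this pair is part of that count.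

For one more pair from the class, the difference in the gas phase is kept as the estimate in the conductor-like model of toluene, with 0.5 kcal/mol either way covering eight cases out of ten; in 225 of the 232 ranked pairs the lower member stays the same; for a single reaction energy the median shift is 0.5 kcal/mol, two times the difference's 0.2 kcal/mol or more; the 0.5 kcal/mol reflects how the differences scatter, not how accurate the continuum model is.

The rule, applied to this pair, misses by 0.3 kcal/mol, within the 0.5 kcal/mol allowed; in the gas phase as in the conductor-like model of toluene, the lower reaction energy belongs to the trimethylsilyl member.

How often such an estimate holds was counted on some computed cases of the class; for further cases it may hold less often.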